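Question: for the step `CN(C)C(=O)[C:1]1=[CH:10][CH2:6][CH:7]=[C:2](C)[CH2:8]1>>CN(C)C(=O)[c:1]1[cH:10][cH:6][cH:7][c:2](C)[cH:8]1.[H][H]`, how high is the barrier, and how far does that number differ from level to level on one set of structures?

Answer: The bond H6-H8 has to form, and the bonds H6-C6 and C8-H8 have to break. The step drawn here, read from left to right, is a loss of dihydrogen from a cyclohexa-1,4-diene to an arene. Both departing hydrogens stand on carbons of the six-membered ring: H6 on C6 and H8 on C8. C6 and C8 are joined through C10 and C1 on one side of the ring and through C7 and C2 on the other. C1 carries the dimethylamide group and C2 the methyl group, and both groups stay in place on the arene.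

The saddle point and the minima on both sides were optimised at B3LYP-D3(BJ)/def2-SVP, and each other level below is a single point on those geometries. How high does the saddle point stand above the diene, and what is the energy of the whole step? How far do these two numbers differ at the other levels?

What follows is electronic energy at B3LYP-D3(BJ)/def2-SVP in the gas phase wherever nothing else is named, with each barrier counted from the reactant at its lowest located minimum. The calculation gives a barrier of 45.7 kcal/mol above the reactant at its lowest located minimum, in electronic energy at B3LYP-D3(BJ)/def2-SVP in the gas phase. The whole step comes with a 0.7 kcal/mol reaction energy between the separate, relaxed molecules of the two sides, in electronic energy at B3LYP-D3(BJ)/def2-SVP in the gas phase.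

The basis set is the first thing to vary, with the functional of the geometry kept. On those geometries this variation yields a barrier of 48.4 kcal/mol above the reactant at its lowest located minimum, in electronic energy at B3LYP-D3(BJ)/6-31G(d)//B3LYP-D3(BJ)/def2-SVP in the gas phase. For the whole step it yields a 0.2 kcal/mol reaction energy between the separate, relaxed molecules of the two sides, in electronic energy at B3LYP-D3(BJ)/6-31G(d)//B3LYP-D3(BJ)/def2-SVP in the gas phase. From B3LYP-D3(BJ)/def2-SVP to B3LYP-D3(BJ)/6-31G(d)//B3LYP-D3(BJ)/def2-SVP the barrier, counted from the reactant at its lowest located minimum, rises by 2.7 kcal/mol; both barriers are in electronic energy in the gas phase.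

Two levels then share a second functional and differ in basis set. One of the pair yields a barrier of 50.2 kcal/mol above the reactant at its lowest located minimum, in electronic energy at M06-2X/6-311+G(d,p)//B3LYP-D3(BJ)/def2-SVP in the gas phase. Its whole step comes with a 2.3 kcal/mol reaction energy between the separate, relaxed molecules of the two sides, in electronic energy at M06-2X/6-311+G(d,p)//B3LYP-D3(BJ)/def2-SVP in the gas phase. From B3LYP-D3(BJ)/def2-SVP to M06-2X/6-311+G(d,p)//B3LYP-D3(BJ)/def2-SVP the barrier, counted from the reactant at its lowest located minimum, rises by 4.5 kcal/mol; both barriers are in electronic energy in the gas phase. The other of the pair yields a barrier of 50.3 kcal/mol above the reactant at its lowest located minimum, in electronic energy at M06-2X/def2-TZVP//B3LYP-D3(BJ)/def2-SVP in the gas phase. Its whole step comes with a 1.6 kcal/mol reaction energy between the separate, relaxed molecules of the two sides, in electronic energy at M06-2X/def2-TZVP//B3LYP-D3(BJ)/def2-SVP in the gas phase. From B3LYP-D3(BJ)/def2-SVP to M06-2X/def2-TZVP//B3LYP-D3(BJ)/def2-SVP the barrier, counted from the reactant at its lowest located minimum, rises by 4.6 kcal/mol; both barriers are in electronic energy in the gas phase.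

A third functional comes next. On the same geometries it yields a barrier of 45.7 kcal/mol above the reactant at its lowest located minimum, in electronic energy at PBE0-D3(BJ)/def2-TZVP//B3LYP-D3(BJ)/def2-SVP in the gas phase. The whole step comes with a 3.5 kcal/mol reaction energy between the separate, relaxed molecules of the two sides, in electronic energy at PBE0-D3(BJ)/def2-TZVP//B3LYP-D3(BJ)/def2-SVP in the gas phase. From B3LYP-D3(BJ)/def2-SVP to PBE0-D3(BJ)/def2-TZVP//B3LYP-D3(BJ)/def2-SVP the barrier, counted from the reactant at its lowest located minimum, moves by 0.0 kcal/mol, which counts as about the same; both barriers are in electronic energy in the gas phase.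

The last level brings a fourth functional. On the same geometries it yields a barrier of 51.1 kcal/mol above the reactant at its lowest located minimum, in electronic energy at ωB97X-D/6-311+G(d,p)//B3LYP-D3(BJ)/def2-SVP in the gas phase. The whole step comes with a 4.0 kcal/mol reaction energy between the separate, relaxed molecules of the two sides, in electronic energy at ωB97X-D/6-311+G(d,p)//B3LYP-D3(BJ)/def2-SVP in the gas phase. From B3LYP-D3(BJ)/def2-SVP to ωB97X-D/6-311+G(d,p)//B3LYP-D3(BJ)/def2-SVP the barrier, counted from the reactant at its lowest located minimum, rises by 5.4 kcal/mol; both barriers are in electronic energy in the gas phase.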